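On seeing the two structures, the forecaster thought of the diazo carbon, which should be heavily delocalized between its ester and vinyl groups. Here is the step as drawn: `C=C[C:9](C(=O)OC)=[N+:6]=[N-:5].COCC[C:7]#[CH:4]>>C=C[C@@:9]1(C(=O)OC)[N:6]=[N:5][CH:4]=[C:7]1CCOC`. As drawn, from left to right, this step is a 1,3-dipolar cycloaddition of a diazo compound to an alkyne. Partner A is `C=C[C:9](=[N+:6]=[N-:5])C(=O)OC`, which bears N5, N6 and C9, and partner B is `[CH:4]#[C:7]CCOC`, which bears C4 and C7.

Reading the labels for my own use: C9 is the diazo carbon. It holds the vinyl group, the ester group and N6, and N6 is joined to the terminal N5. C4 is the terminal alkyne carbon, still with its hydrogen. C7 is the inner alkyne carbon, and it bears the two-carbon chain that ends in the methyl ether. Two bonds form, C9-C7 and N5-C4, and they close a five-membered ring of C9, N6, N5, C4 and C7. C9-N6 drops to a single bond. The triple bond between C7 and C4 ends up as the double bond of the ring. In the product C9 is a quaternary carbon, bonded to N6, C7, the vinyl group and the ester group.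

Back to the forecast. The forecaster judged the alkyne a mediocre partner, neither strongly activated nor deactivated by its ether-bearing chain. The forecaster reasoned that the vinyl group would give up some of its conjugation once C9 pyramidalized. A barrier of ordinary height was expected from the weakly bound encounter complex, and it should stand above what an electron-poor alkyne would need. The forecaster reasoned that the ester would make C9 the nucleophilic terminus, which mistakes the cause: the diazo carbon is the nucleophilic end in spite of the electron-withdrawing ester. C9 should then engage C7 more tightly, and the bond from N5 to C4 should trail. The forecaster expected the shorter of the two forming bonds at the transition state to be C9-C7, with N5-C4 the longer. The forecaster concluded that the transition state should be central, since the step looked clearly exothermic and the forming bonds still long.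

Now the calculation, orbitals and geometry ahead of any energy. Partner A has the HOMO of partner A at -6.1 eV at B3LYP-D3(BJ)/def2-SVP and the LUMO of partner A at -2.1 eV at B3LYP-D3(BJ)/def2-SVP. Partner B has the HOMO of partner B at -7.0 eV at B3LYP-D3(BJ)/def2-SVP and the LUMO of partner B at 0.9 eV at B3LYP-D3(BJ)/def2-SVP. The gap from the HOMO of partner A to the LUMO of partner B at B3LYP-D3(BJ)/def2-SVP, 7.1 eV, is larger than the gap from the HOMO of partner B to the LUMO of partner A at B3LYP-D3(BJ)/def2-SVP, 4.9 eV.

On to the saddle point, which has a single imaginary frequency of 463i cm-1. Along the path the bonds change in one stage. Of the stretching of the two forming bonds in the imaginary mode, C9-C7 makes up 48%, and of the stretching of the two forming bonds in the imaginary mode, N5-C4 makes up 52%. The reacting atoms form a ring of five atoms there. Its shape word is s-trans: the non-reacting carbonyl group on C9 has its oxygen on the side of its bond to C9 away from the double bond C9-N6.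

Start with the carbon-carbon contact. The optimised structure has C9-C7 at 2.33 Å at the transition state. The forecast of 2.25 Å for C9-C7 proved 0.08 Å too short, which counts as a hit. The path closes with C9-C7 at 1.51 Å at the product end of the path.

The carbon-nitrogen contact is next, and the saddle point puts it at N5-C4 at 2.09 Å at the transition state. The forecast of 2.45 Å for N5-C4 proved 0.36 Å too long. The guess that C9-C7 would be the shorter forming bond, with N5-C4 trailing, does not hold. Then comes N5-C4 at 1.42 Å at the product end of the path.

Lengths alone leave open how far the electrons have moved. Charges are IAO charges and bond orders are Wiberg bond orders in the IAO basis, at B3LYP-D3(BJ)/def2-SVP. The new bonds appear as C9-C7 with a bond order of 0.26 at the transition state and N5-C4 with a bond order of 0.36. Around them stand C9-N6 with a bond order of 1.20, C7-C4 with a bond order of 2.48 and N6-N5 with a bond order of 2.26. C9-C7 has covered 27% of the way to its product bond order, and N5-C4 has covered 33% of the way to its product bond order. The two forming bonds have made 30% of their change in bond order on average. The blind forecast that the transition state would be central does not hold: the saddle point is early.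

Last come the energies. Energies are given in electronic energy at ωB97M-V/def2-TZVP//B3LYP-D3(BJ)/def2-SVP in the gas phase and a barrier is counted from the complex of the two partners, unless something else is named. The whole step comes out with a reaction energy of -37.7 kcal/mol at ωB97M-V/def2-TZVP//B3LYP-D3(BJ)/def2-SVP in the gas phase, in electronic energy, between the minima at the two ends of the path. For the climb itself, one set of structures, the saddle point and the minima on both sides as optimised at B3LYP-D3(BJ)/def2-SVP, gives a barrier in electronic energy above the complex of the two partners in the gas phase of 24.1 kcal/mol at B3LYP-D3(BJ)/def2-SVP, 28.2 kcal/mol at ωB97X-D/6-311+G(d,p), 27.4 kcal/mol at ωB97X-D/def2-SVP, 29.4 kcal/mol at ωB97X-D/def2-TZVP and 26.9 kcal/mol at ωB97M-V/def2-TZVP. The blind forecast of 20.0 kcal/mol for the barrier in electronic energy above the complex of the two partners at ωB97M-V/def2-TZVP//B3LYP-D3(BJ)/def2-SVP in the gas phase proved 6.9 kcal/mol too low.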